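`O=[C:7]=[CH:3]Br.FC(F)[CH:4]=[O:6]`

Two bonds have to form, C3-C4 and C7-O6, while C3-C7 drops to a single bond and C4-O6 drops to a single bond. The ketene `O=[C:7]=[CH:3]Br` carries the bromine on C3, and the carbonyl compound `[O:6]=[CH:4]C(F)F` carries the difluoromethyl group on C4. Once both new bonds exist, C3, C4, O6 and C7 make up a ring of four atoms in `O=[C:7]1[O:6][C@H:4](C(F)F)[C@H:3]1Br`, and C7 keeps its carbonyl oxygen.

The step drawn here, read from left to right, is a [2+2] cycloaddition of a ketene with a carbonyl compound to a beta-lactone.

The saddle point of this step and the minima on both sides were optimised at B3LYP-D3(BJ)/def2-SVP, and every other level in this discussion is a single point on those geometries. What barrier does each level give for this one saddle point? What reaction energy does each give, and how far do the numbers differ from level to level?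

Energies are given in electronic energy at B3LYP-D3(BJ)/def2-SVP in the gas phase, unless something else is named, and a barrier is counted from the separated molecules. The level of the optimisation comes first. The step has a barrier of 13.2 kcal/mol in electronic energy above the separated molecules at B3LYP-D3(BJ)/def2-SVP in the gas phase. Beside it stands a reaction energy in electronic energy between the separate, relaxed molecules of the two sides at B3LYP-D3(BJ)/def2-SVP in the gas phase that comes to -40.4 kcal/mol.

The next level keeps the basis set and leaves the dispersion term out. The step then shows a barrier of 18.2 kcal/mol in electronic energy above the separated molecules at B3LYP/def2-SVP//B3LYP-D3(BJ)/def2-SVP in the gas phase. For its two sides the calculation has a reaction energy in electronic energy between the separate, relaxed molecules of the two sides at B3LYP/def2-SVP//B3LYP-D3(BJ)/def2-SVP in the gas phase that comes to -35.7 kcal/mol. At B3LYP-D3(BJ)/def2-SVP, in electronic energy, the D3(BJ) dispersion term lowers the barrier, counted from the separated molecules, by 5.0 kcal/mol.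

Now the basis set changes, and B3LYP/6-31G(d) is the first level to take up. This single point carries a barrier of 16.1 kcal/mol in electronic energy above the separated molecules at B3LYP/6-31G(d)//B3LYP-D3(BJ)/def2-SVP in the gas phase. With it goes a reaction energy in electronic energy between the separate, relaxed molecules of the two sides at B3LYP/6-31G(d)//B3LYP-D3(BJ)/def2-SVP in the gas phase that comes to -37.0 kcal/mol. Set against B3LYP-D3(BJ)/def2-SVP, B3LYP/6-31G(d)//B3LYP-D3(BJ)/def2-SVP raises the barrier, counted from the separated molecules, by 3.0 kcal/mol, both in electronic energy in the gas phase.

The dispersion term now returns on this basis set. The step here has a barrier of 11.1 kcal/mol in electronic energy above the separated molecules at B3LYP-D3(BJ)/6-31G(d)//B3LYP-D3(BJ)/def2-SVP in the gas phase. Next to it comes a reaction energy in electronic energy between the separate, relaxed molecules of the two sides at B3LYP-D3(BJ)/6-31G(d)//B3LYP-D3(BJ)/def2-SVP in the gas phase that comes to -41.7 kcal/mol. Set against B3LYP-D3(BJ)/def2-SVP, B3LYP-D3(BJ)/6-31G(d)//B3LYP-D3(BJ)/def2-SVP lowers the barrier, counted from the separated molecules, by 2.1 kcal/mol, both in electronic energy in the gas phase.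

What of a third basis set? The same saddle point shows a barrier of 16.0 kcal/mol in electronic energy above the separated molecules at B3LYP-D3(BJ)/def2-TZVP//B3LYP-D3(BJ)/def2-SVP in the gas phase. The two sides of the step come with a reaction energy in electronic energy between the separate, relaxed molecules of the two sides at B3LYP-D3(BJ)/def2-TZVP//B3LYP-D3(BJ)/def2-SVP in the gas phase that comes to -33.7 kcal/mol. Set against B3LYP-D3(BJ)/def2-SVP, B3LYP-D3(BJ)/def2-TZVP//B3LYP-D3(BJ)/def2-SVP raises the barrier, counted from the separated molecules, by 2.9 kcal/mol, both in electronic energy in the gas phase.

One level remains, again a single point on the same structures. The calculation assigns the step a barrier of 17.3 kcal/mol in electronic energy above the separated molecules at ωB97M-V/def2-TZVP//B3LYP-D3(BJ)/def2-SVP in the gas phase. Alongside stands a reaction energy in electronic energy between the separate, relaxed molecules of the two sides at ωB97M-V/def2-TZVP//B3LYP-D3(BJ)/def2-SVP in the gas phase that comes to -40.2 kcal/mol. Set against B3LYP-D3(BJ)/def2-SVP, ωB97M-V/def2-TZVP//B3LYP-D3(BJ)/def2-SVP raises the barrier, counted from the separated molecules, by 4.2 kcal/mol, both in electronic energy in the gas phase.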